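In `COC(=O)[C:1]1=[C:8](c2ccncc2)[C@@H:4]2O[C@H:3]1[CH:2]=[CH:6]2` the methyl ester group stands on C1 and the pyridyl group on C8, the two ends of one ring double bond. C1 is bonded to C3 and C8 to C4, and C3 and C4, each with one hydrogen, are joined through the bridging oxygen. The second double bond, C2 to C6, links the same two carbons from the other side, with C2 on C3 and C6 on C4. The reaction as drawn is `COC(=O)[C:1]1=[C:8](c2ccncc2)[C@@H:4]2O[C@H:3]1[CH:2]=[CH:6]2>>COC(=O)[c:1]1[c:8](-c2ccncc2)[cH:4]o[cH:3]1.[CH:6]#[CH:2]`. The step drawn here, read from left to right, is a retro-Diels-Alder loss of an alkyne from a 7-oxanorbornadiene to a furan. C4-C6 and C3-C2 break, so C2 and C6 leave as the alkyne, and the five-membered ring of C1, C8, C4, the oxygen and C3 remains as the furan. In that ring C8-C1 drops to a single bond, while C4-C8 and C1-C3 each rise to a double bond; outside it, C2-C6 rises to a triple bond.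

The saddle point and the minima on both sides were optimised at B3LYP-D3(BJ)/def2-SVP in the gas phase; every other level here is a single point on those structures. How high is the barrier to this loss of the alkyne at each level, and how far does each number stand from that of the geometry's own level?

For the energies, barriers are counted from the reactant at its lowest located minimum; unless something else is named they are given in electronic energy, in the gas phase, at B3LYP-D3(BJ)/def2-SVP. The reference for this saddle point is a barrier of 39.6 kcal/mol in electronic energy above the reactant at its lowest located minimum at B3LYP-D3(BJ)/def2-SVP in the gas phase. The single points open with a barrier of 41.7 kcal/mol in electronic energy above the reactant at its lowest located minimum at B3LYP/6-31G(d)//B3LYP-D3(BJ)/def2-SVP in the gas phase. Next comes a barrier of 41.3 kcal/mol in electronic energy above the reactant at its lowest located minimum at B3LYP-D3(BJ)/6-31G(d)//B3LYP-D3(BJ)/def2-SVP in the gas phase. The third single point brings a barrier of 37.1 kcal/mol in electronic energy above the reactant at its lowest located minimum at B3LYP-D3(BJ)/def2-TZVP//B3LYP-D3(BJ)/def2-SVP in the gas phase. A second functional gives a barrier of 45.2 kcal/mol in electronic energy above the reactant at its lowest located minimum at ωB97X-D/def2-SVP//B3LYP-D3(BJ)/def2-SVP in the gas phase.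

What separates the two ends of the step, the reactant on one side and the furan and alkyne on the other? The reference here is a reaction energy in electronic energy between the separate, relaxed molecules of the two sides at B3LYP-D3(BJ)/def2-SVP in the gas phase that comes to 18.9 kcal/mol. The single points open with a reaction energy in electronic energy between the separate, relaxed molecules of the two sides at B3LYP/6-31G(d)//B3LYP-D3(BJ)/def2-SVP in the gas phase that comes to 16.0 kcal/mol. Then stands a reaction energy in electronic energy between the separate, relaxed molecules of the two sides at B3LYP-D3(BJ)/6-31G(d)//B3LYP-D3(BJ)/def2-SVP in the gas phase that comes to 21.9 kcal/mol. The third single point brings a reaction energy in electronic energy between the separate, relaxed molecules of the two sides at B3LYP-D3(BJ)/def2-TZVP//B3LYP-D3(BJ)/def2-SVP in the gas phase that comes to 13.9 kcal/mol. The second functional gives a reaction energy in electronic energy between the separate, relaxed molecules of the two sides at ωB97X-D/def2-SVP//B3LYP-D3(BJ)/def2-SVP in the gas phase that comes to 21.8 kcal/mol.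

Now the barrier again, level by level and in the same order, each set against the reference. In electronic energy in the gas phase, the change from B3LYP-D3(BJ)/def2-SVP to B3LYP/6-31G(d)//B3LYP-D3(BJ)/def2-SVP raises the barrier, counted from the reactant at its lowest located minimum, by 2.1 kcal/mol. For the next single point, in electronic energy in the gas phase, the change from B3LYP-D3(BJ)/def2-SVP to B3LYP-D3(BJ)/6-31G(d)//B3LYP-D3(BJ)/def2-SVP raises the barrier, counted from the reactant at its lowest located minimum, by 1.7 kcal/mol. Turning to the third, in electronic energy in the gas phase, the change from B3LYP-D3(BJ)/def2-SVP to B3LYP-D3(BJ)/def2-TZVP//B3LYP-D3(BJ)/def2-SVP lowers the barrier, counted from the reactant at its lowest located minimum, by 2.5 kcal/mol. For the second functional, in electronic energy in the gas phase, the change from B3LYP-D3(BJ)/def2-SVP to ωB97X-D/def2-SVP//B3LYP-D3(BJ)/def2-SVP raises the barrier, counted from the reactant at its lowest located minimum, by 5.6 kcal/mol.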